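The bond that forms and the bond that breaks both stand in this step: `[Pd+:7](<-[P:1](C)(C)C)(<-[OH:6][B-:3]([OH:4])([c:9]1ccc(cc1)F)[OH:2])[c:5]1c(-c2cccc(c2)NC2CCCCC2)scc1N1S(=O)(=O)NC(C1)=[O:8]>>[Pd:7]([c:5]1c(-c2cc(NC3CCCCC3)ccc2)scc1N1S(=O)(NC(=[O:8])C1)=O)([c:9]1ccc(F)cc1)(<-[OH:6][B:3]([OH:4])[OH:2])<-[P:1](C)(C)C`. C9 leaves B3 for Pd7. The drawing shows a transmetalation from a bound boronate. The drawing leaves it out, but C9 bridges B3 and Pd7 from the start. Behind both energies and geometries stands the neural network potential OrbMol v2. Pd7 carries trimethylphosphine through P1. Palladium also holds the thiophene carbon C5 and the hydroxy oxygen O6, and boron carries O6, two further hydroxy groups and the para-fluorophenyl ring through C9. The thiophene bears, through nitrogen, a five-membered ring with sulfur and the carbonyl oxygen O8.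

The forecaster, seeing only the drawing, took palladium to be a cationic square-planar centre, with the borate held through O6 opposite the strongly donating aryl carbon C5 and with C9 already leaning onto the metal opposite the small, electron-rich phosphine. It reasoned that the four-membered ring through palladium, O6, boron and C9 was pre-organised, so that the step would be mainly a shift of the carbon-boron electron pair onto the metal. An electron-rich borate facing a cationic acceptor suggested an easy collapse of charge separation in the gas phase, and the para-fluoro group seemed to matter little, though ring strain and the strongly donating phosphine opposite C9 still argued for a modest barrier. It saw boron planarising into neutral boric acid that stayed weakly held through O6, and it judged that charge neutralisation and the strong new palladium-aryl bond would outweigh the lost stabilisation and make the step clearly downhill. It pictured the saddle point as fairly early but still bridged, with Pd7-C9 already contracted toward its final length and C9-B3 only partly stretched.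

Barriers count from the first minimum, in gas-phase electronic energy. The calculation yields a saddle point 10.8 kcal/mol above the start and a return barrier of 15.0 kcal/mol. A single starting conformer stands behind the barrier. The guess of 10.0 kcal/mol for the barrier turned out 0.8 kcal/mol too low. The second minimum sits 4.2 kcal/mol below the first. On the end minus the start the forecaster named -15.0 kcal/mol, which is 10.8 kcal/mol too low. The potential mimics ωB97M-V in def2-TZVPD. Before the step Pd7-C9 is 2.34 Å, at the transition state 2.15 Å, after the step 2.04 Å. The guess for the forming bond at the saddle point, 2.20 Å, lay 0.05 Å too long. C9-B3 passes from 1.66 Å before the step to 2.03 Å at the saddle. The guess for the breaking bond at the transition state, 1.90 Å, proved 0.13 Å too short. Around Pd7, C9 faces P1 and O6 faces C5 in the transition state. At the transition state the angle C9-Pd7-O6 comes to 80°; it is 70° before the step and 86° after the step. At the saddle point the sum of the three oxygen-boron-oxygen angles at B3 comes to 344°; it is 329° before the step and 360° after the step. Before the step Pd7-O6 is 2.12 Å, at the transition state 2.15 Å. Pd7-P1 runs from 2.23 Å before the step to 2.29 Å at the saddle point and to 2.37 Å after the step, and Pd7-C5 is 1.99 Å at all three points. Two hydroxy hydrogens on boron and the carbonyl oxygen O8 supply the last distances. H4···O8 moves from 4.1 Å before the step to 4.2 Å at the saddle point and to 2.3 Å after the step, and before the step the distance H2···O8 is 6.6 Å, at the saddle point 6.8 Å, after the step 2.2 Å. No further arrangement of the groups round palladium was computed.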